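Acetoxymethyl member: `[F:7][C:8][F:3].CC(=O)OCC(C)(C)[C:6]#[CH:2]>>CC(=O)OCC(C)(C)[C:6]1=[CH:2][C:8]1([F:7])[F:3]`

Phenyl member: `[F:7][C:8][F:3].CC(C)(c1ccccc1)[C:6]#[CH:2]>>CC(C)(c1ccccc1)[C:6]1=[CH:2][C:8]1([F:7])[F:3]`

Each of the two reactions drawn here, read from left to right, is an addition of a singlet carbene to an alkyne (a cyclopropene forms).

The two structures differ at a single place: the acetoxymethyl member carries an acetoxymethyl group where the phenyl member carries a phenyl group. Each group stands on a quaternary carbon that also bears two methyl groups and is bonded to the alkyne carbon C6. The changed group therefore sits on no reacting atom and next to none; it stands further off, with the quaternary carbon between it and C6. In the acetoxymethyl group, a methylene carbon links the quaternary carbon to the oxygen of an acetate ester; in the phenyl group, a carbon of the benzene ring is bonded directly to the quaternary carbon. The other partner is the same in both reactions: difluorocarbene, whose carbon C8 bears F7 and F3. Each alkyne is terminal, with its hydrogen on C2 and its triple bond between C2 and C6. In both reactions two bonds form, C8-C2 and C8-C6, and no bond breaks; C2-C6 becomes a double bond. Each product holds a three-membered ring containing one double bond. In that ring, C8 carries both fluorine atoms, and C6 carries the quaternary carbon with the changed group.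

For either member a barrier is the height above the separated molecules; the barriers are given at B3LYP-D3(BJ)/def2-SVP, in the gas phase, all of them; one set of geometries, from B3LYP-D3(BJ)/def2-SVP, serves both kinds of energy, and the harmonic frequencies come from there too; a gap is called only where it is larger than 1.0 kcal/mol; for the free energies every molecule counts as an ideal gas at 1 atm and 298.15 K; two freely moving molecules have become one body at the saddle point, which trades translation and rotation for vibration, and the free energy counts this trade where the electronic energy does not.

The barriers in electronic energy are 4.7 kcal/mol for the acetoxymethyl member and 5.7 kcal/mol for the phenyl member: 1.0 kcal/mol apart, and so too close to call.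

In free energy the calculation gives 16.2 kcal/mol for the acetoxymethyl member and 17.4 kcal/mol for the phenyl member; the gap is 1.2 kcal/mol, and the lower barrier is the acetoxymethyl member's.

Going from electronic energy to free energy, the barrier of the acetoxymethyl member moves by +11.5 kcal/mol, that of the phenyl member by +11.7 kcal/mol; the gap between the two, counted as the phenyl member's barrier less the acetoxymethyl member's, changes from +1.0 kcal/mol to +1.2 kcal/mol, by 0.2 kcal/mol.

Taking the counted pairs of the class together, 79 pairs of 36 reactions, 11.8 kcal/mol is the median size of a barrier's move and 0.2 kcal/mol that of a gap's; eight of ten gaps move by 0.5 kcal/mol or less; the order that is called in electronic energy, in 33 pairs, stands in free energy in 30, is turned round in none and is too close to call in 3; this pair is among those counted.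

With a further pair of the class in view, what the gap is in electronic energy serves as the estimate in free energy, and eight of ten stay within 0.5 kcal/mol of that; the barriers themselves move at least twice as far: 11.8 kcal/mol in the median against 0.2 kcal/mol; what is counted is what the change of the kind of energy does to a pair's gap, not the error of the harmonic treatment.

With 0.2 kcal/mol, the move of this pair's gap lies within the allowance of 0.5 kcal/mol; too close to call in electronic energy, the pair's order is called in free energy: the acetoxymethyl member has the lower barrier.

How often such an estimate holds was counted on some computed cases of the class; for further cases it may hold less often.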